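Notes to self: one saddle point, several levels.

Start with the groups. In `C[C:5](Cl)=[C:1]=O`, C5 carries a methyl group and a chlorine and is double-bonded to C1, and C1 also carries the carbonyl oxygen. In `CC(=[C:2]=[O:3])C(C)C`, C2 is double-bonded to O3 and to a carbon that carries a methyl group and an isopropyl group. C1 and C2 each sit between two double bonds. Drawn with labels, the step is `C[C:5](Cl)=[C:1]=O.CC(C(C)C)=[C:2]=[O:3]>>C/C(C(C)C)=[C:2]1/[C@@:5](C)(Cl)[C:1](=O)[O:3]1`.

As drawn, from left to right, this step is a [2+2] cycloaddition of two ketenes to a 4-alkylidene beta-lactone (the diketene type).

Read off the product: C5-C2 forms, C1-O3 forms, C5-C1 drops to a single bond and C2-O3 drops to a single bond. The ring as drawn has four members, C1, C2, C5 and O3. C5 keeps its methyl group and its chlorine, and the carbon with the methyl and isopropyl groups stays double-bonded to C2, outside the ring.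

The saddle point and the minima on both sides were optimised at B3LYP-D3(BJ)/def2-SVP, in gas phase; each other level here is a single point on those geometries. How high is the barrier for this step? What does each other level give for the same saddle point, and what for the reaction energy? How large is each shift against the geometry's own level?

The level is B3LYP-D3(BJ)/def2-SVP in the gas phase and the energies are given in electronic energy, unless something else is named; a barrier is counted from the separated molecules. For this step, the calculation arrives at a barrier in electronic energy above the separated molecules at B3LYP-D3(BJ)/def2-SVP in the gas phase that comes to 18.3 kcal/mol. The single points begin with a barrier in electronic energy above the separated molecules at B3LYP/def2-SVP//B3LYP-D3(BJ)/def2-SVP in the gas phase that comes to 26.4 kcal/mol. With a change of basis set, the step shows a barrier in electronic energy above the separated molecules at B3LYP-D3(BJ)/6-31G(d)//B3LYP-D3(BJ)/def2-SVP in the gas phase that comes to 17.6 kcal/mol. A change of both functional and basis set brings a barrier in electronic energy above the separated molecules at PBE0-D3(BJ)/def2-TZVP//B3LYP-D3(BJ)/def2-SVP in the gas phase that comes to 19.3 kcal/mol. The remaining single point has a barrier in electronic energy above the separated molecules at ωB97M-V/def2-TZVP//B3LYP-D3(BJ)/def2-SVP in the gas phase that comes to 21.6 kcal/mol.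

Now the other end of the step. For the product side, the calculation has a -38.9 kcal/mol reaction energy in electronic energy between the separate, relaxed molecules of the two sides at B3LYP-D3(BJ)/def2-SVP in the gas phase. The single points open with a -32.2 kcal/mol reaction energy in electronic energy between the separate, relaxed molecules of the two sides at B3LYP/def2-SVP//B3LYP-D3(BJ)/def2-SVP in the gas phase. Then comes a -39.7 kcal/mol reaction energy in electronic energy between the separate, relaxed molecules of the two sides at B3LYP-D3(BJ)/6-31G(d)//B3LYP-D3(BJ)/def2-SVP in the gas phase. After that stands a -40.6 kcal/mol reaction energy in electronic energy between the separate, relaxed molecules of the two sides at PBE0-D3(BJ)/def2-TZVP//B3LYP-D3(BJ)/def2-SVP in the gas phase. The series closes with a -39.2 kcal/mol reaction energy in electronic energy between the separate, relaxed molecules of the two sides at ωB97M-V/def2-TZVP//B3LYP-D3(BJ)/def2-SVP in the gas phase.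

Now the shifts, in the same order. What does the dispersion term do to the barrier? At B3LYP-D3(BJ)/def2-SVP, in electronic energy, the D3(BJ) dispersion term lowers the barrier, counted from the separated molecules, by 8.2 kcal/mol. And the change of basis set? Going from B3LYP-D3(BJ)/def2-SVP to B3LYP-D3(BJ)/6-31G(d)//B3LYP-D3(BJ)/def2-SVP, in electronic energy in the gas phase, moves the barrier, counted from the separated molecules, by 0.7 kcal/mol, which counts as about the same. What of the two remaining single points? Going from B3LYP-D3(BJ)/def2-SVP to PBE0-D3(BJ)/def2-TZVP//B3LYP-D3(BJ)/def2-SVP, in electronic energy in the gas phase, raises the barrier, counted from the separated molecules, by 1.1 kcal/mol. For the other one, going from B3LYP-D3(BJ)/def2-SVP to ωB97M-V/def2-TZVP//B3LYP-D3(BJ)/def2-SVP, in electronic energy in the gas phase, raises the barrier, counted from the separated molecules, by 3.3 kcal/mol.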